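Start with what you can read off the drawing, the groups that sit on the reacting atoms: `N#CC[C:7]#[N+:5][N-:2][CH:6]=[CH2:1]>>N#CC[C:7]1=[N:5][N:2]=[CH:6][CH2:1]1`. As drawn, from left to right, this step is a 1,5-electrocyclisation of an N-vinyl nitrile imine.

What do you see on the left? You see an open chain with no ring in it. At one end stands a cyano group, and its carbon is joined through a methylene group to C7, so C7 carries a cyanomethyl group and no hydrogen. C7 is triply bonded to N5, and N5 carries the formal positive charge. N5 is singly bonded to N2, which carries the formal negative charge and holds no hydrogen. N2 in turn bears the vinyl group: C6 is the carbon attached to N2 and has one hydrogen, and C1 is the methylene end, doubly bonded to C6.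

Which atoms have to meet? Follow the chain from C7 through N5, N2 and C6 to C1, and you find C7 and C1 at its two ends. The cyano group stands outside this chain, and its triple bond is drawn unchanged on the right.

So what changes? C7-C1 forms, and it is the one new bond. C7-N5 drops to a double bond. C6-C1 drops to a single bond. N2-C6 rises to a double bond.

And what is new on the right? The product holds a five-membered ring, and both formal charges are gone. C7 bears the cyanomethyl group in that ring, and C1 is now a ring methylene group.

Counted from the reactant at its lowest located minimum: electronic energies, gas phase, geometries from B3LYP-D3(BJ)/def2-SVP throughout. From M06-2X/def2-TZVP to ωB97M-V/def2-TZVP this step's barrier goes from 17.3 kcal/mol to 13.6 kcal/mol: by -3.7 kcal/mol. The 100 steps of its class computed alike show -4.1 kcal/mol in the median for that change, eight of ten between -5.1 kcal/mol and -3.7 kcal/mol: this step lies at the upper edge of that span. The barrier at M06-2X/def2-TZVP with the class's median added came within 1.0 kcal/mol of the barrier at ωB97M-V/def2-TZVP in eight of ten or more of these steps: allow for as much on a next step of the class. For this step too the sum came within the allowance: 13.2 kcal/mol, 0.4 kcal/mol from its barrier at ωB97M-V/def2-TZVP; taken as it is, the barrier at M06-2X/def2-TZVP misses that at ωB97M-V/def2-TZVP by 3.7 kcal/mol; this step is itself among the 100 steps counted.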